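In `C[C@H:6]1[CH:2]=[C:7](c2ccc(C#N)cc2)[CH2:9][S:5]1(=O)=O>>C/[CH:6]=[CH:2]/[C:7](c1ccc(C#N)cc1)=[CH2:9].O=[S:5]=O`, a methyl group and one hydrogen sit on C6, an aryl ring with a cyano group in the para position sits on C7, and C9 is a methylene carbon lying between C7 and S5. The step drawn here, read from left to right, is a cheletropic loss of sulfur dioxide from a 3-sulfolene to a diene. The reactant, `C[C@H:6]1[CH:2]=[C:7](c2ccc(C#N)cc2)[CH2:9][S:5]1(=O)=O`, is a five-membered ring of four carbons and one sulfur. S5 carries two oxygens and has C6 and C9 as its neighbours in the ring. The ring double bond joins C2 and C7, and C2, which bears one hydrogen, is bonded to C6 on its other side. C6 is the one stereocentre of the reactant as drawn. Two molecules stand on the product side. One is `O=[S:5]=O`, sulfur dioxide, in which S5 is bonded to its two oxygens and to no carbon. The other is the open-chain diene `[CH2:9]=[C:7](/[CH:2]=[CH:6]/C)c1ccc(C#N)cc1`, whose four-carbon chain has C6 and C9 as its ends and C2 and C7 as its inner atoms. The C6-S5 and C9-S5 bonds break. No bond appears between two atoms that were unbonded in the reactant: C6-C2 rises to a double bond, C7-C9 rises to a double bond, and C2-C7 drops to a single bond. Across the new C6-C2 double bond, the methyl group and C7 are drawn trans, and C6 is no longer a stereocentre. Both levels are run on one set of geometries, from B3LYP-D3(BJ)/def2-SVP; each reaction energy is taken between the separate, relaxed molecules of the two sides; the comparison is of electronic energies in the gas phase. For this step the calculation gives a reaction energy of 1.9 kcal/mol at B3LYP/def2-SVP and of 9.3 kcal/mol at B3LYP-D3(BJ)/def2-SVP: the reaction energy shifts by +7.4 kcal/mol. For this class (493 counted steps), the median shift is +7.6 kcal/mol and eight of ten fall between +6.3 kcal/mol and +10.1 kcal/mol; this step, one of those counted, lies inside that span. For a further step in this class, the reaction energy at B3LYP-D3(BJ)/def2-SVP is estimated as the one at B3LYP/def2-SVP plus 7.6 kcal/mol, give or take 2.5 kcal/mol (how far the span above reaches from its median); the margin is on the shift between the two levels alone, not on how accurate either level is. For this step the rule yields 1.9 kcal/mol plus 7.6 kcal/mol, that is 9.5 kcal/mol, against 9.3 kcal/mol at B3LYP-D3(BJ)/def2-SVP; the difference, 0.2 kcal/mol, is inside the margin. B3LYP-D3(BJ)/def2-SVP puts this step's reaction energy too low: on the same geometries ωB97M-V/def2-TZVP gives +17.3 kcal/mol.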